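`CS(=O)(=O)[N:3]=[N+:8]=[N-:1].COC(OC)[C:2]#[CH:9]`

On the azide side, a methanesulfonyl group sits on N3, the nitrogen at one end of the chain. N8 stands in the middle and carries the formal positive charge, and N1, at the other end, carries the formal negative charge and bears no substituent. On the alkyne side, C9 is the terminal carbon and bears a hydrogen, while C2 carries a carbon with two methoxy groups on it. The reaction as drawn is `CS(=O)(=O)[N:3]=[N+:8]=[N-:1].COC(OC)[C:2]#[CH:9]>>COC(OC)[c:2]1[n:1][n:8][n:3](S(C)(=O)=O)[cH:9]1`. As drawn, from left to right, this step is a 1,3-dipolar cycloaddition of an azide to an alkyne. Two bonds form: N3-C9 and N1-C2. The product holds a five-membered ring of C2, N1, N8, N3 and C9, with the methanesulfonyl group on N3 and the carbon with the two methoxy groups on C2.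

The saddle point and the minima on both sides were optimised at B3LYP-D3(BJ)/def2-SVP in the gas phase, and each of the three other levels is a single point on those geometries. Two questions stand open. How high is the barrier to this step, and how far does that number differ from one level to the next? Unless the sentence names something else, read every energy as electronic energy at B3LYP-D3(BJ)/def2-SVP in the gas phase and every barrier as measured from the separated molecules.

Two of the other levels share the basis set of the geometry's own level, and they come first. In electronic energy in the gas phase, the change from B3LYP-D3(BJ)/def2-SVP to PBE0-D3(BJ)/def2-SVP//B3LYP-D3(BJ)/def2-SVP moves the barrier, counted from the separated molecules, by 0.1 kcal/mol: the two values count as about the same. For the second of the pair, in electronic energy in the gas phase, the change from B3LYP-D3(BJ)/def2-SVP to ωB97X-D/def2-SVP//B3LYP-D3(BJ)/def2-SVP raises the barrier, counted from the separated molecules, by 4.4 kcal/mol. The last level has a functional and a basis set of its own: in electronic energy in the gas phase, the change from B3LYP-D3(BJ)/def2-SVP to M06-2X/6-311+G(d,p)//B3LYP-D3(BJ)/def2-SVP raises the barrier, counted from the separated molecules, by 5.0 kcal/mol.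

What, then, are the barriers themselves? For this step, the calculation arrives at a barrier of 12.7 kcal/mol at B3LYP-D3(BJ)/def2-SVP in the gas phase, in electronic energy, above the separated molecules. In the order used for the shifts, next comes a barrier of 12.6 kcal/mol at PBE0-D3(BJ)/def2-SVP//B3LYP-D3(BJ)/def2-SVP in the gas phase, in electronic energy, above the separated molecules. Then comes a barrier of 17.1 kcal/mol at ωB97X-D/def2-SVP//B3LYP-D3(BJ)/def2-SVP in the gas phase, in electronic energy, above the separated molecules. The last of the single points yields a barrier of 17.7 kcal/mol at M06-2X/6-311+G(d,p)//B3LYP-D3(BJ)/def2-SVP in the gas phase, in electronic energy, above the separated molecules.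

Now the energy of the whole step, from the two separate reactants to the ring. The starting value is a reaction energy of -70.5 kcal/mol at B3LYP-D3(BJ)/def2-SVP in the gas phase, in electronic energy, between the separate, relaxed molecules of the two sides. In the same order, next comes a reaction energy of -79.7 kcal/mol at PBE0-D3(BJ)/def2-SVP//B3LYP-D3(BJ)/def2-SVP in the gas phase, in electronic energy, between the separate, relaxed molecules of the two sides. Then comes a reaction energy of -76.9 kcal/mol at ωB97X-D/def2-SVP//B3LYP-D3(BJ)/def2-SVP in the gas phase, in electronic energy, between the separate, relaxed molecules of the two sides. The last entry is a reaction energy of -68.7 kcal/mol at M06-2X/6-311+G(d,p)//B3LYP-D3(BJ)/def2-SVP in the gas phase, in electronic energy, between the separate, relaxed molecules of the two sides.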